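`C=C/[CH:5]=[N+:2](\C)[CH2-:3].Cl[C:1]#[CH:4]>>C=C[C@@H:5]1[N:2](C)[CH2:3][CH:4]=[C:1]1Cl`

`C/[N+:2]([CH2-:3])=[CH:5]\[C:9](C)=O.Cl[C:1]#[CH:4]>>C[N:2]1[CH2:3][CH:4]=[C:1](Cl)[C@@H:5]1[C:9](C)=O`

The pair shown is made of two reactions of a single class: from left to right as drawn, a 1,3-dipolar cycloaddition of an azomethine ylide to an alkyne each time.

Single change between the two: C5 carries a vinyl group in the vinyl member and an acetyl group, bound through its carbonyl carbon C9, in the acetyl member. The left-hand side of each reaction has two molecules. One is the ylide, where C5 is double-bonded to N2, N2 carries the positive formal charge and the methylene end C3 the negative one. The other is chloroacetylene, with chlorine on C1, hydrogen on C4 and a triple bond between these two carbons. The right-hand side has one molecule, free of formal charges: a five-membered ring made of C5, N2, C3, C4 and C1. For both members, two bonds form, the new bonds C5-C1 and C3-C4. The C5-N2 double bond drops to a single bond. The C1-C4 triple bond drops to a double bond. The changed group sits directly on C5, an atom whose bonds change: on the left C5 is the ylide carbon bound to N2, and on the right it is the ring carbon between N2 and C1.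

Lower means further towards the negative; at 1.0 kcal/mol or less apart, two reaction energies are too close to call; neither the kind of energy nor the level changes: each number is an electronic reaction energy at B3LYP-D3(BJ)/def2-SVP; reactants and products keep their gas-phase structures, and the solvent model is applied to these in a single-point calculation; both reaction energies are defined alike: the difference between the separate, relaxed molecules of the two sides, with the left-hand side subtracted. The reaction energies in the gas phase are -85.2 kcal/mol (the vinyl member) and -76.5 kcal/mol (the acetyl member), so that the vinyl member lies 8.7 kcal/mol lower. For the reaction energy in a conductor-like polarizable continuum model of toluene the calculation returns -83.2 kcal/mol for the vinyl member and -74.4 kcal/mol for the acetyl member; the two differ by 8.8 kcal/mol, with the vinyl member the lower. The acetyl member's reaction energy less the vinyl member's equals the energy of an exchange on paper, in which the acetyl member's reaction runs forwards and the vinyl member's backwards. On going from the gas phase to the conductor-like model of toluene the reaction energy of the vinyl member shifts by +2.0 kcal/mol, the one of the acetyl member by +2.1 kcal/mol; the difference reads +8.7 kcal/mol in the gas phase and +8.8 kcal/mol in the conductor-like model of toluene and so changes by 0.1 kcal/mol. In this class, where 545 pairs of 374 reactions are counted, the median shift of a reaction energy is 2.3 kcal/mol in size, the median change of a difference 0.4 kcal/mol; eight in ten differences change by 0.8 kcal/mol or less; ranking is possible in the gas phase for 468 pairs: in the conductor-like model of toluene the ranking comes out the same in 462, opposite in none, too close to call in 6; that count includes this pair. If the pair is a new one of this class, the difference in the conductor-like model of toluene can be put equal to the one in the gas phase, a rule that is off by 0.8 kcal/mol or less eight times out of ten; in 462 of the 468 ranked pairs the lower member stays the same; single reaction energies are shifted at least twice as much, 2.3 kcal/mol against 0.4 kcal/mol in the median; agreement between the two settings is counted; the accuracy of the continuum model is a separate matter. For this pair the rule is off by 0.1 kcal/mol, a miss within the 0.8 kcal/mol that covers eight pairs in ten; the ranking is the same both times: the vinyl member lies lower in the gas phase and in the conductor-like model of toluene.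

How often such an estimate holds was counted on some computed cases of the class; for further cases it may hold less often.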